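Let us start with what is drawn on the board. We have two tetrazoles, `C[c:4]1[n:6][n:5][n:7](-c2cccc(C3OCCO3)c2)[n:1]1` and `C[c:4]1[n:6][n:5][n:7](-c2cccc(OC(F)(F)F)c2)[n:1]1`, and in both the five-membered ring carries a methyl group on C4 and an aryl ring on N7. The step in front of us is `C[c:4]1[n:6][n:5][n:7](-c2cccc(C3OCCO3)c2)[n:1]1>>C[C:4]#[N+:1][N-:7]c1cccc(C2OCCO2)c1.[N:6]#[N:5]`, and the other member does the same with its own aryl ring. C4-N6 breaks and N7-N5 breaks, and N5 and N6 leave as dinitrogen. What stays behind is a chain of C4, N1 and N7, with the methyl group at one end and the aryl ring at the other.

Now the one change. The 1,3-dioxolan-2-yl member and the trifluoromethoxy member differ in a single group, and that group stands on the aryl ring, meta to the carbon bonded to N7. It sits on no reacting atom and next to none; three aryl carbons lie between it and N7. Does a change that far out reach the barrier at all? If it does, in which direction, and by how much? Does it touch the bond on the aryl side, or the one at C4? And where does the step end in each case?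

A word on the energies: what follows is electronic energy at ωB97M-V/def2-TZVP on geometries from B3LYP-D3(BJ)/def2-SVP in the gas phase wherever nothing else is named, with each barrier counted from the minimum at the reactant end of the path. With the two tetrazoles side by side, from the trifluoromethoxy member to the 1,3-dioxolan-2-yl member the barrier in electronic energy above the minimum at the reactant end of the path at ωB97M-V/def2-TZVP//B3LYP-D3(BJ)/def2-SVP in the gas phase goes up by 1.1 kcal/mol, from 45.5 kcal/mol to 46.6 kcal/mol.

Next we look at the two saddle points. For the bonds and atoms we need one more convention: the charges are IAO charges and the bond orders are of Wiberg's kind, in the IAO basis, at B3LYP-D3(BJ)/def2-SVP. Where on the path do these structures stand? In the calculation, the transition state is late in both members. We look at N7-N5, the bond on the aryl side, then at C4-N6, then at the charges on C4, N7, N5 and N6. How far has each bond come in one member and in the other, and what charge sits on each of these atoms? Setting the members against each other, the two members are about the same in the share of its change in bond order that C4-N6 has made, the share of its change in bond order that N7-N5 has made, the charge on C4, the charge on N7, the charge on N5 and the charge on N6, all at the transition state.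

That leaves the far end of the step, where the chain and dinitrogen stand apart. For these two end points, the reaction energy in electronic energy between the minima at the two ends of the path at ωB97M-V/def2-TZVP//B3LYP-D3(BJ)/def2-SVP in the gas phase for the trifluoromethoxy member, 18.3 kcal/mol, is lower than that for the 1,3-dioxolan-2-yl member, 19.8 kcal/mol.

What do the two barriers look like at the level that supplied the geometries? The calculation has a 38.1 kcal/mol barrier in electronic energy above the minimum at the reactant end of the path at B3LYP-D3(BJ)/def2-SVP in the gas phase for the trifluoromethoxy member, next to a 39.1 kcal/mol barrier in electronic energy above the minimum at the reactant end of the path at B3LYP-D3(BJ)/def2-SVP in the gas phase for the 1,3-dioxolan-2-yl member.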